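Read from left to right, `CS(=O)(=O)[N:4]=[N+:6]=[N-:9].CC(C)(C)[C:7]#[CH:1]>>CC(C)(C)[c:7]1[n:9][n:6][n:4](S(C)(=O)=O)[cH:1]1` sets out the groups plainly. In the azide, N4 carries the methylsulfonyl group through its sulfur atom, N6 stands in the middle of the chain with the formal positive charge, and N9 stands at the open end with the formal negative charge and carries no substituent. In the alkyne, C7 carries the tert-butyl group and C1 carries the hydrogen atom. The drawing pairs these ends in a definite way: N4-C1 forms, joining the nitrogen with the sulfonyl group to the carbon with the hydrogen, and N9-C7 forms, joining the unsubstituted nitrogen to the carbon with the tert-butyl group. The product as drawn holds a five-membered ring of three nitrogen atoms and two carbon atoms.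

The step drawn here, read from left to right, is a 1,3-dipolar cycloaddition of an azide to an alkyne.

The saddle point and the minima on both sides were optimised at B3LYP-D3(BJ)/def2-SVP, and the other levels discussed here are single points on those geometries. How high is the barrier at the level of the geometry? How far does the number differ at each of the other levels, and what becomes of the reaction energy?

The setting, unless another is named: electronic energy, B3LYP-D3(BJ)/def2-SVP, the gas phase, with a barrier measured from the separated molecules. The calculation arrives at a barrier that comes to 13.6 kcal/mol in electronic energy above the separated molecules at B3LYP-D3(BJ)/def2-SVP in the gas phase. The step as a whole carries a -69.0 kcal/mol reaction energy in electronic energy between the separate, relaxed molecules of the two sides at B3LYP-D3(BJ)/def2-SVP in the gas phase.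

The same functional comes next with another basis set, B3LYP-D3(BJ)/def2-TZVP. Single points on the optimised structures return a barrier that comes to 17.6 kcal/mol in electronic energy above the separated molecules at B3LYP-D3(BJ)/def2-TZVP//B3LYP-D3(BJ)/def2-SVP in the gas phase. Beside it stands a -59.6 kcal/mol reaction energy in electronic energy between the separate, relaxed molecules of the two sides at B3LYP-D3(BJ)/def2-TZVP//B3LYP-D3(BJ)/def2-SVP in the gas phase. Set against B3LYP-D3(BJ)/def2-SVP, B3LYP-D3(BJ)/def2-TZVP//B3LYP-D3(BJ)/def2-SVP raises the barrier, counted from the separated molecules, by 4.0 kcal/mol; both barriers are in electronic energy in the gas phase.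

The same family supplies a further entry, B3LYP/6-31G(d). For this saddle point the calculation yields a barrier that comes to 19.0 kcal/mol in electronic energy above the separated molecules at B3LYP/6-31G(d)//B3LYP-D3(BJ)/def2-SVP in the gas phase. The two sides of the step are then set apart by a -62.6 kcal/mol reaction energy in electronic energy between the separate, relaxed molecules of the two sides at B3LYP/6-31G(d)//B3LYP-D3(BJ)/def2-SVP in the gas phase. Set against B3LYP-D3(BJ)/def2-SVP, B3LYP/6-31G(d)//B3LYP-D3(BJ)/def2-SVP raises the barrier, counted from the separated molecules, by 5.4 kcal/mol; both barriers are in electronic energy in the gas phase.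

Two other functionals remain, M06-2X/def2-TZVP and ωB97X-D/def2-TZVP, and the questions for each are the same: how high is the barrier, and what is the shift against the level of the geometry? The former gives a barrier that comes to 22.5 kcal/mol in electronic energy above the separated molecules at M06-2X/def2-TZVP//B3LYP-D3(BJ)/def2-SVP in the gas phase. With it comes a -63.5 kcal/mol reaction energy in electronic energy between the separate, relaxed molecules of the two sides at M06-2X/def2-TZVP//B3LYP-D3(BJ)/def2-SVP in the gas phase. Set against B3LYP-D3(BJ)/def2-SVP, M06-2X/def2-TZVP//B3LYP-D3(BJ)/def2-SVP raises the barrier, counted from the separated molecules, by 8.9 kcal/mol; both barriers are in electronic energy in the gas phase.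

The latter, on the same structures, provides a barrier that comes to 22.3 kcal/mol in electronic energy above the separated molecules at ωB97X-D/def2-TZVP//B3LYP-D3(BJ)/def2-SVP in the gas phase. For the step as a whole it provides a -66.1 kcal/mol reaction energy in electronic energy between the separate, relaxed molecules of the two sides at ωB97X-D/def2-TZVP//B3LYP-D3(BJ)/def2-SVP in the gas phase. Set against B3LYP-D3(BJ)/def2-SVP, ωB97X-D/def2-TZVP//B3LYP-D3(BJ)/def2-SVP raises the barrier, counted from the separated molecules, by 8.7 kcal/mol; both barriers are in electronic energy in the gas phase.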